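I start with the step on the page: `COC[C:7](=[O:2])[N:1](C)[Si:4](C)(C)C>>COC/[C:7]([O:2][Si:4](C)(C)C)=[N:1]\C`. The forecaster reasoned that O2 should already carry substantial negative charge, and that this would let it attack Si4 within the same molecule. As drawn, from left to right, this step is a 1,3-shift of a silyl group from nitrogen to oxygen.

I read the drawing for myself and commit to it atom by atom. Si4 sits on N1 and bears three methyl groups. N1 also bears a methyl group and is bonded to C7. C7 carries O2 as a carbonyl oxygen and also holds the methoxymethyl group. On the right side Si4 sits on O2, and N1 is doubly bonded to C7. So the Si4-O2 bond forms and the Si4-N1 bond breaks. N1-C7 rises to a double bond, and C7-O2 drops to a single bond.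

Now the expectations, before I touch a single result. From the structures alone one would expect a concerted, cyclic motion. The forecaster pictured silicon as pentacoordinate at the transition state, with oxygen entering and nitrogen departing. It reasoned that silicon would tolerate such hypercoordination well, and that this should keep the barrier from being high. The forecaster thought the cyclic geometry would cost energy, since the angles at carbon and silicon would have to pinch inward. The forecaster concluded that the barrier would sit between those two pulls.

Next the lengths. Both silicon bonds should be stretched at the transition state. The forecaster expected the silicon-nitrogen bond to be the longer of the two, since oxygen bonds to silicon should be intrinsically shorter.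

Last the shape. The silyl amide and the silyl imidate were expected to lie close in energy, with the amide somewhat favored. The forecaster inferred a nearly symmetric transition state, placed centrally along the path.

I lock those expectations and turn to the calculation. Before any energy, I fix the convention: energies are given in electronic energy at ωB97M-V/def2-TZVP//B3LYP-D3(BJ)/def2-SVP in the gas phase, unless something else is named, and a barrier is counted from the reactant at its lowest located minimum. I take the two ends of the step. The calculation finds a reaction energy of 2.4 kcal/mol in electronic energy between the separate, relaxed molecules of the two sides at ωB97M-V/def2-TZVP//B3LYP-D3(BJ)/def2-SVP in the gas phase.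

Now the climb. Does the medium matter? Going from the gas phase to a conductor-like polarizable continuum model of acetonitrile at B3LYP-D3(BJ)/def2-SVP, in electronic energy, moves the barrier, counted from the reactant at its lowest located minimum, by 0.8 kcal/mol, which counts as about the same. One more test of the medium: going from the gas phase to a conductor-like polarizable continuum model of toluene at B3LYP-D3(BJ)/def2-SVP, in electronic energy, moves the barrier, counted from the reactant at its lowest located minimum, by 0.4 kcal/mol, which counts as about the same. Now the height itself, across the methods I have. Keeping the structures of the saddle point and of the minima on both sides as B3LYP-D3(BJ)/def2-SVP gave them, the barrier in electronic energy above the reactant at its lowest located minimum in the gas phase is 17.9 kcal/mol at B3LYP-D3(BJ)/def2-SVP, 17.1 kcal/mol at M06-2X/def2-TZVP, 15.8 kcal/mol at PBE0-D3(BJ)/def2-TZVP, 17.9 kcal/mol at ωB97X-D/def2-SVP and 15.9 kcal/mol at ωB97M-V/def2-TZVP. The blind forecast of 24.0 kcal/mol for the barrier in electronic energy above the reactant at its lowest located minimum at ωB97M-V/def2-TZVP//B3LYP-D3(BJ)/def2-SVP in the gas phase lies 8.1 kcal/mol over the calculated value.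

I move on to the geometry, bond by bond. Si4-N1 is the bond that breaks. The optimised structure has Si4-N1 at 1.82 Å at the reactant end of the path. Next comes Si4-N1 at 2.05 Å at the transition state. The forecast of 2.05 Å for Si4-N1 is exactly the calculated value and counts as a hit.

Si4-O2 is the bond that forms, so I read it from the other end. The computed geometry shows Si4-O2 at 1.73 Å at the product end of the path. Next stands Si4-O2 at 1.99 Å at the transition state. The forecast of 1.98 Å for Si4-O2 is 0.01 Å shorter than the calculated value and counts as a hit.

Lengths done. Bond orders next. By bond order is meant the Wiberg bond order in the IAO basis, by charge the IAO charge, at B3LYP-D3(BJ)/def2-SVP. I read a bond order of 0.41 for Si4-O2 at the transition state and a bond order of 0.45 for Si4-N1. Across the amide unit I read a bond order of 1.55 for N1-C7 and a bond order of 1.30 for C7-O2.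

Now the charges, each beside its own start. The silicon atom shows a charge of 1.19 e on Si4 at the reactant end of the path and a charge of 1.21 e on Si4 at the transition state. The nitrogen atom shows a charge of -0.42 e on N1 at the reactant end of the path and a charge of -0.35 e on N1 at the transition state. The oxygen atom shows a charge of -0.50 e on O2 at the reactant end of the path and a charge of -0.54 e on O2 at the transition state.

How far have the two silicon bonds come? I weigh the oxygen side: Si4-O2 has covered 57% of the way to its product bond order. Then the nitrogen side: Si4-N1 has covered 43% of the way to its product bond order. One figure for the pair: on average the two forming and breaking bonds stand at 50% of their change in bond order. The blind forecast that the transition state would be central holds: the transition state is central.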